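`Fc1c(F)c(F)c([C:6]#[N+:3][S-:5])c(F)c1F.C[C:2]#[C:8]C(F)(F)F>>C[c:2]1[s:5][n:3][c:6](-c2c(F)c(F)c(F)c(F)c2F)[c:8]1C(F)(F)F`

`COC(OC)[C:6]#[N+:3][S-:5].C[C:2]#[C:8]C(F)(F)F>>COC(OC)[c:6]1[n:3][s:5][c:2](C)[c:8]1C(F)(F)F`

Read from left to right, both reactions drawn here are of one class: each is a 1,3-dipolar cycloaddition of a nitrile sulfide to an alkyne.

The pentafluorophenyl member and the dimethoxymethyl member share one alkyne: its triple bond joins C2 and C8, C2 carries a methyl group, and C8 carries a trifluoromethyl group. They also share the reacting chain of the nitrile sulfide, in which C6 is triple-bonded to N3, N3 bears a positive formal charge, and the terminal S5 bears a negative one. In both reactions two bonds form: C6-C8 joins one end of the chain to the carbon bearing the trifluoromethyl group, and S5-C2 joins the other end to the carbon bearing the methyl group. No bond breaks as drawn. C6-N3 and C8-C2 each remain in the product as a bond of the new ring. The one group that is changed stands directly on C6, an atom that receives a new bond. In the pentafluorophenyl member it is a benzene ring bearing five fluorine atoms, attached to C6 through its remaining ring carbon. In the dimethoxymethyl member it is a single carbon bearing one hydrogen and two methoxy groups. Each product contains a five-membered isothiazole ring with one sulfur, one nitrogen and three carbon atoms. The ring runs S5, N3, C6, C8, C2 and back to S5, and the changed group stays on C6, next to the trifluoromethyl group on C8.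

The numbers compared are electronic energies at B3LYP-D3(BJ)/def2-SVP; the energies in both media rest on the geometries optimised in the gas phase; the zero of both barriers is the separated molecules; a gap is called only where it is larger than 1.0 kcal/mol.

The pentafluorophenyl member comes to a barrier of 3.6 kcal/mol in the gas phase, the dimethoxymethyl member to one of 2.3 kcal/mol, a gap of 1.3 kcal/mol with the dimethoxymethyl member as the lower.

In a conductor-like polarizable continuum model of toluene the calculation gives 5.1 kcal/mol for the pentafluorophenyl member and 4.1 kcal/mol for the dimethoxymethyl member, a gap of 1.0 kcal/mol: too close to call.

From the gas phase to the conductor-like model of toluene the pentafluorophenyl member's barrier moves by +1.5 kcal/mol and the dimethoxymethyl member's by +1.8 kcal/mol; the gap, the dimethoxymethyl member's barrier less the pentafluorophenyl member's, goes from -1.3 kcal/mol to -1.0 kcal/mol: a move of 0.3 kcal/mol.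

Among 312 counted pairs that 247 reactions of the class form, barriers move by 1.2 kcal/mol in the median, gaps by 0.1 kcal/mol, each taken without its sign; in eight of ten pairs the gap moves by 0.3 kcal/mol at most; counted over the 99 pairs whose gap is called in the gas phase: the same order in the conductor-like model of toluene in 91, the other order in none, too close to call in 8; the count holds this pair too.

For a further pair of this class, the estimate of the gap in the conductor-like model of toluene is the gap in the gas phase, to within 0.3 kcal/mol in eight cases of ten; the barriers themselves move at least twice as far: 1.2 kcal/mol in the median against 0.1 kcal/mol; these numbers are on the change of medium alone, not on how true the continuum model is.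

This pair's gap moves by 0.3 kcal/mol, within the 0.3 kcal/mol that eight of ten keep; the dimethoxymethyl member has the lower barrier in the gas phase; in the conductor-like model of toluene the two are too close to call.

How often such an estimate holds was counted on some computed cases of the class; for further cases it may hold less often.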